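Which bonds have to be made and broken, by atom label, in the step `C[C:9]#[N+:1][O-:5].CO[C:6]1=[CH:4]CCC1=O>>CO[C@@:6]12C(=O)CC[C@@H:4]1[O:5][N:1]=[C:9]2C`?

The step drawn here, read from left to right, is a 1,3-dipolar cycloaddition of a nitrile oxide to an alkene.

Two bonds have to be made: C9-C6 and O5-C4. No bond between the labelled atoms is broken outright; C9-N1 is triple on the left and double on the right, and C6-C4 is double on the left and single on the right. The nitrile oxide `C[C:9]#[N+:1][O-:5]` is a chain of C9, N1 and O5, with a methyl group on C9, the positive formal charge on N1 and the negative formal charge on O5. The alkene `CO[C:6]1=[CH:4]CCC1=O` is a five-membered ring ketone whose carbon-carbon double bond stands next to the carbonyl group: C6 bears a methoxy group and is bonded to the carbonyl carbon, and C4 bears one hydrogen and is bonded to a ring methylene. The product `CO[C@@:6]12C(=O)CC[C@@H:4]1[O:5][N:1]=[C:9]2C` is a bicycle with no formal charges. Its new five-membered ring of C6, C4, O5, N1 and C9 shares the C6-C4 edge with the carbocycle. C6 is bonded to the methoxy oxygen, the carbonyl carbon, C4 and C9; C4 is bonded to O5, one hydrogen, C6 and the ring methylene.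

By reaction energy is meant the difference between the separate, relaxed molecules of the two sides; both levels are run on one set of geometries, from B3LYP-D3(BJ)/def2-SVP; all energies are electronic energies in the gas phase. This step's reaction energy reads -34.2 kcal/mol at B3LYP-D3(BJ)/def2-SVP and -29.4 kcal/mol at B3LYP-D3(BJ)/def2-TZVP, a shift of +4.8 kcal/mol. In this class, with 1,539 steps counted, shifts run from +3.3 kcal/mol to +5.6 kcal/mol in eight cases of ten, with a median of +4.4 kcal/mol; among those counted, this step lies inside that span. For a further step of this class, the reaction energy at B3LYP-D3(BJ)/def2-TZVP is estimated as the one at B3LYP-D3(BJ)/def2-SVP plus 4.4 kcal/mol; 1.2 kcal/mol is the margin, that span's farthest reach from its median; the margin tells how well the one level can stand in for the other in this class, not how accurate either is. On this step: -34.2 kcal/mol plus 4.4 kcal/mol gives -29.8 kcal/mol; at B3LYP-D3(BJ)/def2-TZVP the calculation gives -29.4 kcal/mol; the two values lie 0.4 kcal/mol apart, inside the margin. This step's reaction energy is better taken from ωB97M-V/def2-TZVP, which on the same geometries gives -41.2 kcal/mol.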